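If two paths from one pair of molecules make exactly the same bonds, what is left to tell them apart?

Start with what you can read off the drawings. One partner is the diene `[CH2:6]=[CH:4][CH:9]=[CH2:5]`, a chain of four carbons running C6, C4, C9, C5, with C6 and C5 as its two ends. The other is `O=C1C[C:3](=[CH2:2])C(=O)O1`, a five-membered ring that holds one ring oxygen and two carbonyl groups, with a methylene end, C2, double-bonded to the ring atom C3. Put them together and you have `[CH2:6]=[CH:4][CH:9]=[CH2:5].O=C1C[C:3](=[CH2:2])C(=O)O1>>O=C1C[C@:3]2(C(=O)O1)[CH2:5][CH:9]=[CH:4][CH2:6][CH2:2]2`.

What happens to the bonds? C6-C2 forms, and C5-C3 forms. C4-C9 rises to a double bond. C6-C4 drops to a single bond, C9-C5 drops to a single bond, and C2-C3 drops to a single bond. The new ring runs through C2, C3, C5, C9, C4 and C6, six carbons in all. Look at C3 in particular: it starts with three carbon neighbours and ends with four, the ring methylene, the carbonyl carbon, C2 and C5. It now belongs to both rings.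

So where is the fork? You won't find it by counting bonds. One path goes by the name exo and ends at `O=C1C[C@@:3]2([CH2:5][CH:9]=[CH:4][CH2:6][CH2:2]2)C(=O)O1`. The other goes by the name endo and ends at `O=C1C[C@:3]2([CH2:5][CH:9]=[CH:4][CH2:6][CH2:2]2)C(=O)O1`. Compare those two strings and you find one difference, the stereo mark at C3, but that is not the fork: the two are mirror images, and each path gives both. The fork lies in how the partners approach each other, exo or endo.

One convention before we go on, for whenever we speak of how far a bond has come: the charges are IAO charges and the bond orders are of Wiberg's kind, in the IAO basis, at B3LYP-D3(BJ)/def2-SVP.

Three questions are now open. What do the two new bonds look like at each transition state? What barrier does each path have from the common zero? And does the name exo or endo show up anywhere in those numbers?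

Begin with the exo path, where the reacting atoms form a ring of six atoms. What do the two forming bonds measure there? C6-C2 at the exo transition state, 2.08 Å, is shorter than C5-C3, 2.51 Å. Now the endo path, again with a ring of six reacting atoms. Measure the same pair: C6-C2 at the endo transition state, 2.08 Å, is shorter than C5-C3, 2.52 Å.

Now the energies. Both paths start from the same two molecules, and that gives you one zero for both. Energies are given in electronic energy at ωB97M-V/def2-TZVP//B3LYP-D3(BJ)/def2-SVP in the gas phase, unless something else is named, and a barrier is counted from the separated molecules. What, then, are the two barriers? Here the barrier in electronic energy above the separated molecules at ωB97M-V/def2-TZVP//B3LYP-D3(BJ)/def2-SVP in the gas phase on the exo path, 16.4 kcal/mol, and that on the endo path, 16.5 kcal/mol, are about the same. How far apart do they stand? The barrier in electronic energy above the separated molecules at ωB97M-V/def2-TZVP//B3LYP-D3(BJ)/def2-SVP in the gas phase of the endo path and that of the exo path lie 0.1 kcal/mol apart, which counts as about the same. Can you name a path at this point? The exo path and the endo path lie too close to name a winner. And at the other end of each path, with the two products in hand? There the reaction energy in electronic energy between the separate, relaxed molecules of the two sides at ωB97M-V/def2-TZVP//B3LYP-D3(BJ)/def2-SVP in the gas phase on the exo path, -47.9 kcal/mol, and that on the endo path, -47.9 kcal/mol, are about the same.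

Back to the transition states, one question at a time. Which of the two new bonds has come further on the exo path? C6-C2 is further along than C5-C3 at the exo transition state. And on the endo path? At the endo transition state, C5-C3 is less advanced than C6-C2. Where do these saddle points sit along the way from the separated molecules to the product? The transition state is early in both paths. Line the two paths up on distances and charges at the four reacting carbons of the partner bonds, C6, C5, C2 and C3: the two paths are about the same in the C6-C2 distance, the C5-C3 distance, the charge on C6, the charge on C5, the charge on C2 and the charge on C3, all at the transition state.

One last comparison of the two barriers: the barrier in electronic energy above the separated molecules at B3LYP-D3(BJ)/def2-SVP in the gas phase on the exo path, 9.7 kcal/mol, and that on the endo path, 9.6 kcal/mol, are about the same.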